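On the board we have `C[CH:2]([NH2:8])[NH:6][NH:9]O>>C[CH-:2]/[NH+:6]=[N:9]\O.[NH3:8]`. The reactant side is one chain: a methyl group on a carbon that also carries an amino group, and from that carbon a run of two nitrogens ending in a hydroxyl group. As drawn, C2-N8 breaks, N9-H9 breaks, N8-H9 forms and N6-N9 goes from a single to a double bond, and ammonia leaves. Where the path ends, the product molecules lie side by side in one complex.

Reactant end of the path, transition state, product end: in that order, the Wiberg orders (IAO basis, at B3LYP-D3(BJ)/def2-SVP) of the bonds that change: N8-H9 0.04, 0.68, 0.91; C2-N8 1.00, 0.44, 0.00; N9-H9 0.87, 0.25, 0.02; C2-N6 0.98, 1.37, 1.44. The synchronicity at the transition state is 0.92: it is counted only over the bonds that form or break (N8-H9, C2-N8 and N9-H9), not over those that only change their order, and 1 would mean that all of them have gone through the same share of their change in bond order.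

Again reactant end, transition state, product end of the path: the named atoms' IAO charges, at B3LYP-D3(BJ)/def2-SVP, in e: C2 0.09, 0.10, -0.19; N8 -0.56, -0.57, -0.67; H9 0.24, 0.25, 0.26; N9 -0.16, -0.36, -0.23; N6 -0.31, -0.19, -0.01. We look at the nitrogen that carries the hydroxyl group and, in the reactant, the hydrogen H9: N9 is more negative at the transition state than at either end of the path: by 0.20 e than at the reactant end, by 0.13 e than at the product end. Its neighbour in the chain is the nitrogen bonded to the carbon that the amino group leaves, drawn with a formal positive charge in the product, and on the way to the transition state N6 has become more positive by 0.12 e: the largest such shift among the named atoms. For H9 to pass from one nitrogen to the other while the amino group departs from its carbon, the calculation finds a barrier of 55.3 kcal/mol in electronic energy above the minimum at the reactant end of the path at ωB97M-V/def2-TZVP//B3LYP-D3(BJ)/def2-SVP in the gas phase.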